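How much does the barrier for opening this sulfur ring depend on the level of theory that I choose?

Let us take it slowly and begin with the drawing, because the structures come before any energy: `C[C@@H:5]1[S:1][CH:9]=[C:6]1c1cccnc1>>C/[CH:5]=[C:6](\c1cccnc1)[CH:9]=[S:1]`. The reactant is a ring of four atoms. S1 stands between C5 and C9. C5 carries the methyl group and one hydrogen, C6 carries the pyridine ring, and C9 carries one hydrogen. C6 and C9 share the double bond of the ring.

Now compare the two sides. S1-C5 breaks, C6-C5 rises to a double bond, S1-C9 rises to a double bond, and C9-C6 drops to a single bond. The methyl group stays on C5 and the pyridine ring stays on C6. As drawn, from left to right, this step is a four-electron ring opening of a 2H-thiete.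

The saddle point and the minima on both sides were optimised at B3LYP-D3(BJ)/def2-SVP, and every other level that I name is a single point on those geometries. That leaves three questions for us. How high is the barrier at the level of the geometry? What do the other levels give for this saddle point? How far does each of them stand from the first value?

Unless something else is named, barriers are counted from the reactant at its lowest located minimum and given in electronic energy, in the gas phase, at B3LYP-D3(BJ)/def2-SVP. For our starting value, the calculation gives a barrier of 22.3 kcal/mol at B3LYP-D3(BJ)/def2-SVP in the gas phase, in electronic energy, above the reactant at its lowest located minimum.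

Two of the other levels change only the basis set. One of them brings a barrier of 21.7 kcal/mol at B3LYP-D3(BJ)/6-31G(d)//B3LYP-D3(BJ)/def2-SVP in the gas phase, in electronic energy, above the reactant at its lowest located minimum. The other yields a barrier of 22.2 kcal/mol at B3LYP-D3(BJ)/def2-TZVP//B3LYP-D3(BJ)/def2-SVP in the gas phase, in electronic energy, above the reactant at its lowest located minimum.

The remaining three levels name another functional. The first of these gives a barrier of 26.5 kcal/mol at PBE0-D3(BJ)/def2-TZVP//B3LYP-D3(BJ)/def2-SVP in the gas phase, in electronic energy, above the reactant at its lowest located minimum. Next comes a barrier of 27.9 kcal/mol at M06-2X/def2-TZVP//B3LYP-D3(BJ)/def2-SVP in the gas phase, in electronic energy, above the reactant at its lowest located minimum. The third of them yields a barrier of 27.6 kcal/mol at ωB97X-D/def2-SVP//B3LYP-D3(BJ)/def2-SVP in the gas phase, in electronic energy, above the reactant at its lowest located minimum.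

What about the far end of the step, the product against the reactant? We keep the same order of levels. The calculation starts with a -4.5 kcal/mol reaction energy at B3LYP-D3(BJ)/def2-SVP in the gas phase, in electronic energy, between the reactant and the product, each at its lowest located minimum. The two basis-set changes bring a -5.1 kcal/mol reaction energy at B3LYP-D3(BJ)/6-31G(d)//B3LYP-D3(BJ)/def2-SVP in the gas phase, in electronic energy, between the reactant and the product, each at its lowest located minimum and a -4.5 kcal/mol reaction energy at B3LYP-D3(BJ)/def2-TZVP//B3LYP-D3(BJ)/def2-SVP in the gas phase, in electronic energy, between the reactant and the product, each at its lowest located minimum. For the other functionals, there is a 1.2 kcal/mol reaction energy at PBE0-D3(BJ)/def2-TZVP//B3LYP-D3(BJ)/def2-SVP in the gas phase, in electronic energy, between the reactant and the product, each at its lowest located minimum. Then comes a -0.9 kcal/mol reaction energy at M06-2X/def2-TZVP//B3LYP-D3(BJ)/def2-SVP in the gas phase, in electronic energy, between the reactant and the product, each at its lowest located minimum. The list closes with a -0.7 kcal/mol reaction energy at ωB97X-D/def2-SVP//B3LYP-D3(BJ)/def2-SVP in the gas phase, in electronic energy, between the reactant and the product, each at its lowest located minimum.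

Now your question itself: how far does each barrier stand from our starting value? Take the basis sets again. Here, going from B3LYP-D3(BJ)/def2-SVP to B3LYP-D3(BJ)/6-31G(d)//B3LYP-D3(BJ)/def2-SVP, in electronic energy in the gas phase, moves the barrier, counted from the reactant at its lowest located minimum, by 0.6 kcal/mol: the two values count as about the same. In the second case, going from B3LYP-D3(BJ)/def2-SVP to B3LYP-D3(BJ)/def2-TZVP//B3LYP-D3(BJ)/def2-SVP, in electronic energy in the gas phase, moves the barrier, counted from the reactant at its lowest located minimum, by 0.1 kcal/mol: the two values count as about the same.

Then the other functionals, in the order used above. To begin with, going from B3LYP-D3(BJ)/def2-SVP to PBE0-D3(BJ)/def2-TZVP//B3LYP-D3(BJ)/def2-SVP, in electronic energy in the gas phase, raises the barrier, counted from the reactant at its lowest located minimum, by 4.2 kcal/mol. Next, going from B3LYP-D3(BJ)/def2-SVP to M06-2X/def2-TZVP//B3LYP-D3(BJ)/def2-SVP, in electronic energy in the gas phase, raises the barrier, counted from the reactant at its lowest located minimum, by 5.6 kcal/mol. And for the third, going from B3LYP-D3(BJ)/def2-SVP to ωB97X-D/def2-SVP//B3LYP-D3(BJ)/def2-SVP, in electronic energy in the gas phase, raises the barrier, counted from the reactant at its lowest located minimum, by 5.3 kcal/mol.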